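What sits on the reacting atoms? The azide `C=C[N:4]=[N+:5]=[N-:1]` carries a vinyl group on N4, and N1 at the other end of the chain of three nitrogens bears no substituent. Formally N5 is positive and N1 negative. The ring partner `O=C1OC[CH:8]=[CH:3]1` is a lactone of five ring atoms whose double bond joins C3 and C8. C3 is bonded to the carbonyl carbon, which also holds the ring oxygen, and C8 is bonded to the ring methylene, which closes to that same oxygen. Each of the two alkene carbons holds one hydrogen.

Which bonds can form? The azide has two ends and the alkene has two carbons, so two pairings exist. Path 1 is `C=C[N:4]=[N+:5]=[N-:1].O=C1OC[CH:8]=[CH:3]1>>C=C[N:4]1[N:5]=[N:1][C@@H:8]2COC(=O)[C@H:3]12`: N4-C3 forms and N1-C8 forms. Path 2 is `C=C[N:4]=[N+:5]=[N-:1].O=C1OC[CH:8]=[CH:3]1>>C=C[N:4]1[N:5]=[N:1][C@@H:3]2C(=O)OC[C@H:8]12`: N4-C8 forms and N1-C3 forms. On each path the reacting atoms form a ring of five atoms, C3-C8 drops to a single bond and N4-N5 drops to a single bond. The products differ in the carbon that receives the vinyl-bearing N4. In `C=C[N:4]1[N:5]=[N:1][C@@H:8]2COC(=O)[C@@H:3]21` N4 is bonded to the carbon next to the carbonyl; in `C=C[N:4]1[N:5]=[N:1][C@@H:3]2C(=O)OC[C@@H:8]21` N4 is bonded to the carbon next to the ring methylene.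

Which pairing should come with the lower barrier, judging from the structures alone? The forecaster reasoned that the azide would act as the electron-rich partner and that the lactone would act as the electron-poor one. It expected the filled orbital of the azide to be largest on N1, which is a mistake: in an azide the end with the larger coefficient is the substituted nitrogen, here N4. It also expected the empty orbital of the lactone to be largest on C8, the beta carbon. From its mistaken premise about the azide, the forecaster reasoned that path 1 would match large coefficient to large coefficient. On the same mistaken premise, the forecaster argued that path 2 would be electronically mismatched. The forecaster expected that path 1 would have the lower barrier.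

The level is ωB97M-V/def2-TZVP//B3LYP-D3(BJ)/def2-SVP in the gas phase, the energies are given in electronic energy and a barrier is counted from the separated molecules, unless something else is named. As for the two barriers, the blind forecast that path 1 would have the lower barrier does not hold: the barrier in electronic energy above the separated molecules at ωB97M-V/def2-TZVP//B3LYP-D3(BJ)/def2-SVP in the gas phase on path 2, 20.1 kcal/mol, and that on path 1, 19.9 kcal/mol, are about the same. The gap between the paths is the next question: the barrier in electronic energy above the separated molecules at ωB97M-V/def2-TZVP//B3LYP-D3(BJ)/def2-SVP in the gas phase of path 1 and that of path 2 lie 0.2 kcal/mol apart, which counts as about the same. Path 1 and path 2 lie too close to name a winner.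

What does the saddle point of path 1 look like? The two bonds to measure are those that form. In the optimised structure, N1-C8 at the transition state of path 1, 2.07 Å, is shorter than N4-C3, 2.11 Å. The bond orders are of Wiberg's kind, in the IAO basis, at B3LYP-D3(BJ)/def2-SVP. N4-C3 has covered 35% of the way to its product bond order at the transition state of path 1, and N1-C8 has covered 41% of the way to its product bond order.

And the saddle point of path 2, where N4 meets C8 and N1 meets C3? Here N1-C3 at the transition state of path 2, 2.15 Å, is longer than N4-C8, 2.07 Å. N4-C8 has covered 39% of the way to its product bond order at the transition state of path 2, and N1-C3 has covered 36% of the way to its product bond order. Read as a pair, N4-C8 and N1-C3 are about equally far along at the transition state of path 2.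

Where do the two saddle points stand on their paths, between the separated molecules and the products? The transition state is early in both paths.

What of the two products as end points? In the calculation, the reaction energy in electronic energy between the separate, relaxed molecules of the two sides at ωB97M-V/def2-TZVP//B3LYP-D3(BJ)/def2-SVP in the gas phase on path 2, -26.9 kcal/mol, and that on path 1, -27.2 kcal/mol, are about the same.

How far do the barriers hang on the method? Computed side by side, the barrier in electronic energy above the separated molecules at B3LYP-D3(BJ)/def2-SVP in the gas phase on path 2, 14.2 kcal/mol, and that on path 1, 13.3 kcal/mol, are about the same.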